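`COC(=O)C[C:8](=[O:1])[CH:3]=[C:4]=[O:7].C[C:5](C(F)(F)F)=[O:6]`

The bonds to be made are O1-C5 and C4-O6, and their atoms carry labels in this drawn reaction: `COC(=O)C[C:8](=[O:1])[CH:3]=[C:4]=[O:7].C[C:5](C(F)(F)F)=[O:6]>>COC(=O)C[C:8]1=[CH:3][C:4](=[O:7])[O:6][C@@:5](C)(C(F)(F)F)[O:1]1`. As drawn, from left to right, this step is a [4+2] cycloaddition of an alpha-oxoketene with a carbonyl compound to a 1,3-dioxin-4-one.

The left side holds two molecules. The alpha-oxoketene `COC(=O)C[C:8](=[O:1])[CH:3]=[C:4]=[O:7]` is an open chain: a methyl ester, then a methylene group, then the ketone carbon C8 with its oxygen O1, then C3, which carries one hydrogen and is double-bonded to C4, and C4 is in turn double-bonded to O7. The carbonyl compound `C[C:5](=[O:6])C(F)(F)F` is a ketone whose carbon C5 carries a methyl group and a trifluoromethyl group and is double-bonded to O6. The right side holds one molecule, `COC(=O)C[C:8]1=[CH:3][C:4](=[O:7])[O:6][C@@:5](C)(C(F)(F)F)[O:1]1`, with a six-membered ring running O1, C8, C3, C4, O6, C5.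

O1-C5 is a new bond, from the ketone oxygen of the first molecule to the carbonyl carbon of the second. C4-O6 is the other new bond, from the ketene carbon to the oxygen of the second molecule. No pair of atoms joined on the left comes apart on the right. O1-C8 drops to a single bond, C3-C4 drops to a single bond, C5-O6 drops to a single bond, and C8-C3 rises to a double bond. C4 now bears O7 as a carbonyl oxygen and O6 as a ring oxygen. C8 carries the methylene arm with the ester group outside the ring. C5 carries the methyl group, the trifluoromethyl group and the ring oxygens O1 and O6, and it is drawn with one defined configuration.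

Electronic energies in the gas phase are used throughout; by reaction energy is meant the difference between the separate, relaxed molecules of the two sides; the two levels differ in how the energy is computed, not in the structures: the geometries are those of B3LYP-D3(BJ)/def2-SVP. This step's reaction energy reads -24.8 kcal/mol at B3LYP/def2-SVP and -31.8 kcal/mol at B3LYP-D3(BJ)/def2-SVP; that is a shift of -7.0 kcal/mol. In this class, with 473 steps counted, the same change of level shifts the reaction energy by -6.1 kcal/mol in the median, by -7.6 kcal/mol to -4.3 kcal/mol in eight of ten; this step is among those counted and lies inside that span. On a further step of the class, take 6.1 kcal/mol off its reaction energy at B3LYP/def2-SVP to estimate the one at B3LYP-D3(BJ)/def2-SVP, give or take 1.8 kcal/mol, as far as that span reaches from the median; it is the shift's spread that the margin measures: how near either level comes to the true value is another matter. Worked on this step, -24.8 kcal/mol less 6.1 kcal/mol makes -30.9 kcal/mol; the calculation at B3LYP-D3(BJ)/def2-SVP has -31.8 kcal/mol; the two values lie 0.9 kcal/mol apart, inside the margin.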